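Notes to self on the azide plus acrylamide cycloaddition. The forecaster thought first of how the two ends pair up. The structures are `N#CC[N:5]=[N+:9]=[N-:4]` and `[CH2:3]=[CH:1]C(N)=O`, and the product is `N#CC[N:5]1[CH2:3][C@@H:1](C(N)=O)[N:4]=[N:9]1`, a five-membered ring with three nitrogens in a row. As drawn, two new bonds are needed. N5 carries the cyanomethyl group and C3 is the methylene end of the alkene; N5-C3 forms. N4 is the terminal nitrogen and C1 carries the carboxamide group; N4-C1 forms. For naming: partner A is `N#CC[N:5]=[N+:9]=[N-:4]`, which bears N4, N5 and N9, and partner B is `[CH2:3]=[CH:1]C(N)=O`, which bears C1 and C3.

Now the forecast, condensed. The forecaster reasoned that the main orbital interaction would run from the filled level of the azide to the empty level of the alkene. It reasoned that the largest coefficients would sit on N4 and on C3, so that this pairing of ends should mismatch them, but it was mistaken about N4: an azide's filled level has its larger coefficient on the substituted nitrogen, N5, so the ends are in fact matched. On top of that, the forecaster thought the cyanomethyl group would pull electron density out of the azide. By the forecaster's reasoning, both points should push the barrier up somewhat from what it assumed for azides adding to weakly activated alkenes, counted from a pre-reaction complex. For the geometry, the forecaster pictured both bonds closing in a single event but unevenly. It reasoned that the bond to the substituted carbon C1 should be the longer of the two, and that the bond to the methylene carbon C3 should be the shorter. Since both distances were expected to stay clearly above their final single-bond values, the forecaster judged that the transition state would sit midway along the path, so the guess was central.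

On to the calculation, geometry before energy. The reacting atoms form a ring of five atoms at the saddle point, with the amide carbonyl group s-cis to the reacting C3-C1 double bond, and the path runs in one stage. The optimised saddle point has N5-C3 measuring 2.04 Å at the transition state. For this contact, the forecast of 2.15 Å for N5-C3 was 0.11 Å too long, which counts as a hit. The other new contact shows up as N4-C1 measuring 2.24 Å. The forecast of 2.35 Å for N4-C1 was 0.11 Å too long, which counts as a hit. For reference on where these distances are heading, the ring at the far end has N5-C3 measuring 1.47 Å at the product end of the path and N4-C1 measuring 1.49 Å. The mode that carries the system over the top has a single imaginary frequency of 418i cm-1, and of the stretching of the two forming bonds in the imaginary mode, N5-C3 makes up 51%.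

Next question: how far has the bonding come at that point? A convention to keep in mind: bond orders are Wiberg bond orders in the IAO basis and charges are IAO charges, at B3LYP-D3(BJ)/def2-SVP. In these terms, N5-C3 has made 41% of its change in bond order at the transition state, and N4-C1 has made 32% of its change in bond order. Averaged, the two forming bonds have made 37% of their change in bond order on average. Inside the azide unit and the alkene I note N5-N9 with a bond order of 1.38, N9-N4 with a bond order of 2.17 and C3-C1 with a bond order of 1.50. Where the saddle point sits on the path: the blind forecast that the transition state would be central does not hold: the transition state is early.

Then the energies. Convention for these notes: unless something else is named, an energy here is an electronic energy at ωB97M-V/def2-TZVP on geometries from B3LYP-D3(BJ)/def2-SVP in the gas phase, and a barrier is counted from the complex of the two partners. What does it cost to bend each molecule into its saddle-point shape? Here the electronic distortion energy of partner A at B3LYP-D3(BJ)/def2-SVP in the gas phase, 21.0 kcal/mol, is larger than that of partner B, 7.2 kcal/mol. Set against that cost is an electronic interaction energy of -19.5 kcal/mol between the two distorted partners at the transition state at B3LYP-D3(BJ)/def2-SVP in the gas phase. The ring closure ends with a -24.4 kcal/mol reaction energy in electronic energy between the minima at the two ends of the path at ωB97M-V/def2-TZVP//B3LYP-D3(BJ)/def2-SVP in the gas phase. Worth remembering how the method moves the number: other single points on the same geometry include a barrier in electronic energy above the complex of the two partners at B3LYP-D3(BJ)/def2-TZVP//B3LYP-D3(BJ)/def2-SVP in the gas phase that comes to 21.2 kcal/mol. A second functional yields a barrier in electronic energy above the complex of the two partners at ωB97X-D/def2-TZVP//B3LYP-D3(BJ)/def2-SVP in the gas phase that comes to 24.1 kcal/mol. The reference value for these notes is a barrier in electronic energy above the complex of the two partners at ωB97M-V/def2-TZVP//B3LYP-D3(BJ)/def2-SVP in the gas phase that comes to 22.2 kcal/mol. On that height, the blind forecast of 20.0 kcal/mol for the barrier in electronic energy above the complex of the two partners at ωB97M-V/def2-TZVP//B3LYP-D3(BJ)/def2-SVP in the gas phase was 2.2 kcal/mol too low.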